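Let me read the drawings first. The hydrogen member is `[CH:8]#[N+:2][O-:3].COC[C:9](C(=O)OC)=[CH2:6]>>COC[C@:9]1(C(=O)OC)[CH:8]=[N:2][O:3][CH2:6]1`. The trifluoromethyl member is `FC(F)(F)[C:8]#[N+:2][O-:3].COC[C:9](C(=O)OC)=[CH2:6]>>COC[C@@:9]1(C(=O)OC)[C:8](C(F)(F)F)=[N:2][O:3][CH2:6]1`. I see a dipole with C8, N2 and O3 in a row. N2 carries a formal plus charge and O3 a formal minus charge. The alkene has a methylene end, C6, and a substituted end, C9. C9 carries two groups: the ester group and the methoxymethyl group. Two bonds form: C8-C9 and O3-C6. C9-C6 drops to a single bond, and C8-N2 drops from a triple to a double bond. C8, N2, O3, C6 and C9 then make up a ring of five atoms in the product.

One thing differs. The group on C8 is hydrogen in one member and trifluoromethyl in the other. The alkene is drawn alike in both. C8 gains a bond. The change sits right on a reacting atom.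

What would the structures alone suggest? The forecaster reasoned that the ester group on C9 would make the alkene the electron-poor partner. It reasoned that the filled orbitals of the dipole would then do the main work with the empty orbital of the alkene. The forecaster expected the trifluoromethyl group to pull electron density from C8 and weaken that interaction. It argued that the group would have to sit close to the ester and methoxymethyl groups at C9. That contact should push the partners apart and distort the approach. The forecaster concluded that hydrogen on C8 would give the clearly lower barrier. It judged that the two arguments would add up to a definite gap.

For the energies, the level is ωB97M-V/def2-TZVP//B3LYP-D3(BJ)/def2-SVP in the gas phase and the energies are given in electronic energy, unless something else is named; a barrier is counted from the separated molecules. On the direction, the blind forecast that the hydrogen member would have the lower barrier does not hold: the barrier in electronic energy above the separated molecules at ωB97M-V/def2-TZVP//B3LYP-D3(BJ)/def2-SVP in the gas phase for the hydrogen member, 14.4 kcal/mol, is higher than that for the trifluoromethyl member, 12.0 kcal/mol. The blind forecast of 3.0 kcal/mol for the gap by which the hydrogen member would lie below the other, both barriers taken in electronic energy above the separated molecules at ωB97M-V/def2-TZVP//B3LYP-D3(BJ)/def2-SVP in the gas phase, came out 5.4 kcal/mol too large. I write the effect of the change down plainly: the barrier in electronic energy above the separated molecules at ωB97M-V/def2-TZVP//B3LYP-D3(BJ)/def2-SVP in the gas phase of the trifluoromethyl member lies 2.4 kcal/mol below that of the hydrogen member.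

Next I go to the saddle point of each member. By bond order is meant the Wiberg bond order in the IAO basis, at B3LYP-D3(BJ)/def2-SVP. The transition state is early in both members. Each transition state has a ring of five reacting atoms and an s-trans ester carbonyl group on C9.

The group sits on C8. The bond I ask about is C8-C9, and beside it O3-C6. At the transition state of the hydrogen member, O3-C6 and C8-C9 are about equally far along. Now I set the two members side by side: the two members are about the same in the mean share of their change in bond order that the two forming bonds have made, the share of its change in bond order that C8-C9 has made, the share of its change in bond order that O3-C6 has made and the synchronicity, all at the transition state.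

Where does the step end? I take the two products: the reaction energy in electronic energy between the separate, relaxed molecules of the two sides at ωB97M-V/def2-TZVP//B3LYP-D3(BJ)/def2-SVP in the gas phase for the trifluoromethyl member, -52.6 kcal/mol, is lower than that for the hydrogen member, -46.3 kcal/mol. I close with the method that gave the structures: the barrier in electronic energy above the separated molecules at B3LYP-D3(BJ)/def2-SVP in the gas phase for the hydrogen member, 10.4 kcal/mol, is higher than that for the trifluoromethyl member, 6.6 kcal/mol.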